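I read the drawing and nothing else for now. `COc1ccc([C:7]#[C:2][CH2:5][O:3][C:8](C)=[CH2:6])cc1>>COc1ccc([C:7]([CH2:6][C:8](C)=[O:3])=[C:2]=[CH2:5])cc1` On the left, C7 carries the aryl ring, and that ring has a methoxy group para to C7. C7 is triple-bonded to C2. C2 is joined to the methylene carbon C5, and C5 is joined to the oxygen O3. O3 is joined to C8, which carries a methyl group and a double bond to the methylene end C6. So O3 sits between C5 and a vinyl carbon, and I am looking at an enol ether with an alkyne two atoms away from its oxygen.

On the right, C8 is a ketone carbon, still with its methyl group. C6 is now a methylene between that carbon and C7. C7 still holds the aryl ring. C7, C2 and C5 now form an allene, with C5 as its terminal methylene.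

I commit to the bookkeeping. One bond forms, C6-C7. One bond breaks, O3-C5. C8-O3 rises to a double bond. C5-C2 rises to a double bond. C6-C8 drops to a single bond. C2-C7 goes from triple to double as drawn. The aryl ring, its methoxy group and the methyl group on C8 take no bond change in the drawing.

The step drawn here, read from left to right, is a propargyl Claisen-type [3,3]-sigmatropic rearrangement to an allene.

Now I walk the path. The setting, unless another is named: electronic energy, B3LYP-D3(BJ)/def2-SVP, the gas phase, with a barrier measured from the minimum at the reactant end of the path. By bond order is meant the Wiberg bond order in the IAO basis. The atoms I watch are C6 and C7, then O3 and C5. Once 24% of the stretch of the path in which the bonds change lies behind, the electronic energy at B3LYP-D3(BJ)/def2-SVP in the gas phase has come to 22.1 kcal/mol above the minimum at the reactant end of the path; C6-C7 measures 2.38 Å (bond order 0.16), O3-C5 measures 1.68 Å (0.70).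

Where does the transition state lie? The transition state is reached at 39% of the stretch of the path in which the bonds change.

How high is it? The climb comes out as a barrier of 25.5 kcal/mol above the minimum at the reactant end of the path, in electronic energy at B3LYP-D3(BJ)/def2-SVP in the gas phase. Beside it stands a barrier of 30.2 kcal/mol above the minimum at the reactant end of the path, in electronic energy at ωB97M-V/def2-TZVP//B3LYP-D3(BJ)/def2-SVP in the gas phase.

Is this transition state early or late? Early or late is judged here by the bond orders: on average the two forming and breaking bonds have come 41% of their way at the transition state (early under 40%, late over 60%), which makes it central; the place on the way, in per cent of the stretch, is a second measure. I note the overall shape as well: the path runs in one stage.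

I go on down the path and look again at C6-C7 and O3-C5. Once 96% of the stretch of the path in which the bonds change lies behind, the electronic energy at B3LYP-D3(BJ)/def2-SVP in the gas phase has come to 4.4 kcal/mol below the minimum at the reactant end of the path; C6-C7 measures 1.60 Å (bond order 0.91), O3-C5 measures 2.39 Å (0.04).

The path goes on beyond the point at 96% of that stretch: the energy there is still 19.6 kcal/mol above the minimum at the product end of the path. The step comes to a reaction energy of -24.0 kcal/mol between the minima at the two ends of the path, in electronic energy at B3LYP-D3(BJ)/def2-SVP in the gas phase.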